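`CC(=O)c1ccc([C:10]2=[C:5](Cl)[C:7](=[O:1])[C:8](=[O:2])[O:9]2)cc1>>CC(=O)c1ccc([C:10]([C:5](Cl)=[C:7]=[O:1])=[O:9])cc1.[C-:8]#[O+:2]`

`Clc1ccccc1[C:10]1=[C:5](Cl)[C:7](=[O:1])[C:8](=[O:2])[O:9]1>>[O+:2]#[C-:8].Clc1ccccc1[C:10](=[O:9])[C:5](Cl)=[C:7]=[O:1]`

As drawn, from left to right, either reaction is a loss of carbon monoxide from a furan-2,3-dione to an alpha-oxoketene.

What stays the same in the 4-acetylphenyl member and the 2-chlorophenyl member is the ring and every bond that changes in it. Each reactant holds a five-membered ring of four carbons and one oxygen. Going round it, O9 is bonded to C10, C10 is double-bonded to C5, C5 carries a chlorine and is bonded to C7, C7 bears the carbonyl oxygen O1 and is bonded to C8, and C8 bears the carbonyl oxygen O2 and is bonded back to O9. Two bonds break: O9-C8 and C8-C7. The drawing marks none as forming. The ring opens, and C8 departs with O2 as carbon monoxide. In the open chain, O9-C10 rises to a double bond, C5-C10 drops to a single bond, and C7-C5 rises to a double bond; in the carbon monoxide, C8-O2 rises to a triple bond.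

The one group changed is the aryl group on C10. It is a phenyl ring with an acetyl group para to the bond to C10 in the 4-acetylphenyl member, and a phenyl ring with a chlorine ortho to that bond in the 2-chlorophenyl member. C10 is an end of neither breaking bond; it stands next to O9, an end of O9-C8, and the aryl group stays on it. Beside carbon monoxide, each product is an alpha-oxoketene: C10 is a ketone carbon with O9 as its oxygen, joined to C5, which keeps its chlorine and forms the ketene unit with C7 and O1.

Each structure is the one optimised at B3LYP-D3(BJ)/def2-SVP, whatever the level of its energy; all barriers here are electronic energies in the gas phase; two barriers that lie 1.0 kcal/mol or less apart count as too close to call; a barrier means, for both members, the height above the reactant at its lowest located minimum.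

At B3LYP-D3(BJ)/def2-SVP the barrier is 35.0 kcal/mol for the 4-acetylphenyl member and 31.3 kcal/mol for the 2-chlorophenyl member; the 2-chlorophenyl member's is the lower by 3.7 kcal/mol.

For the 4-acetylphenyl member the barrier at B3LYP-D3(BJ)/def2-TZVP is 31.3 kcal/mol, for the 2-chlorophenyl member it is 27.8 kcal/mol; the 2-chlorophenyl member's is the lower by 3.5 kcal/mol.

The barriers move by -3.7 kcal/mol for the 4-acetylphenyl member and by -3.5 kcal/mol for the 2-chlorophenyl member between B3LYP-D3(BJ)/def2-SVP and B3LYP-D3(BJ)/def2-TZVP; taken as the 2-chlorophenyl member's barrier less the 4-acetylphenyl member's, the gap is -3.7 kcal/mol at B3LYP-D3(BJ)/def2-SVP and -3.5 kcal/mol at B3LYP-D3(BJ)/def2-TZVP, a move of 0.2 kcal/mol.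

Among 345 counted pairs that 238 reactions of the class form, the sizes of the moves have these medians: 3.4 kcal/mol for a barrier, 0.2 kcal/mol for a gap; for eight of ten gaps the move is 0.7 kcal/mol or less; the order that is called at B3LYP-D3(BJ)/def2-SVP, in 196 pairs, stands at B3LYP-D3(BJ)/def2-TZVP in 179, is turned round in none and is too close to call in 17; the count takes in this pair too.

With a further pair of the class in view, take the gap at B3LYP-D3(BJ)/def2-SVP as the estimate of the gap at B3LYP-D3(BJ)/def2-TZVP, usually to within 0.7 kcal/mol; the barriers themselves move at least twice as far: 3.4 kcal/mol in the median against 0.2 kcal/mol; what is counted is what the change of level does to a pair's gap, not the error of either level.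

Worked on this pair: a move of 0.2 kcal/mol, within the allowance of 0.7 kcal/mol; and the order stands: the lower barrier is the 2-chlorophenyl member's at B3LYP-D3(BJ)/def2-SVP and at B3LYP-D3(BJ)/def2-TZVP.

How often such an estimate holds was counted on some computed cases of the class; for further cases it may hold less often.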